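`CC[C@@:5]1(CC(=O)OC)[CH2:3][C:7](=O)[O:2]1>>CC[C:5](CC(=O)OC)=[O:2].O=[C:7]=[CH2:3]`

`CC[C@@:5]1(c2cc(F)cc(F)c2)[CH2:3][C:7](=O)[O:2]1>>CC[C:5](c1cc(F)cc(F)c1)=[O:2].O=[C:7]=[CH2:3]`

The pair shown is made of two reactions of a single class: each time, from left to right as drawn, a [2+2] cycloreversion of a beta-lactone to a ketene and a carbonyl compound.

Both reactions have one molecule on the left-hand side, a beta-lactone with a four-membered ring, and two molecules on the right-hand side, ketene and a ketone. In the ring, C5 is bonded to C3 and to O2, and C7 is bonded to C3 and to O2; C7 also bears the carbonyl oxygen, C3 two hydrogens, and C5 an ethyl group. The right-hand side of each reaction lacks two of these ring bonds: C3-C5 and O2-C7 break. Two double bonds stand there that the left-hand side does not have. C5-O2 rises to a double bond, the carbonyl group of the ketone, and C3-C7 rises to a double bond, the carbon-carbon bond of ketene. The one group that is changed is the remaining substituent on C5. In the (methoxycarbonyl)methyl member, a methylene carbon is attached to C5 and carries the ester group, which lies one atom further off. In the 3,5-difluorophenyl member, a carbon of the benzene ring is attached to C5, and the two fluorine atoms stand meta to that carbon. On the left-hand side the group sits on a ring atom, next to C3 and O2; on the right-hand side it sits on the carbonyl carbon of the ketone, next to O2, and ketene holds no part of it.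

Reaction energies are ranked with their signs, the more negative being the lower, and not ranked at 1.0 kcal/mol or less apart; the four numbers rest on the structures optimised at B3LYP-D3(BJ)/def2-SVP; both reaction energies are defined alike: the difference between the separate, relaxed molecules of the two sides, with the left-hand side subtracted; what is compared throughout is the electronic reaction energy in the gas phase.

The (methoxycarbonyl)methyl member has a reaction energy of 29.4 kcal/mol at B3LYP-D3(BJ)/def2-SVP, the 3,5-difluorophenyl member one of 26.3 kcal/mol: the 3,5-difluorophenyl member is lower in reaction energy by 3.1 kcal/mol.

At B3LYP-D3(BJ)/def2-TZVP, 23.4 kcal/mol is computed as the reaction energy of the (methoxycarbonyl)methyl member, 20.7 kcal/mol as that of the 3,5-difluorophenyl member, so that the 3,5-difluorophenyl member lies 2.7 kcal/mol lower.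

The difference, the 3,5-difluorophenyl member's reaction energy less the (methoxycarbonyl)methyl member's, is what a formal exchange would cost or give: the 3,5-difluorophenyl member's reaction forwards together with the (methoxycarbonyl)methyl member's backwards.

From B3LYP-D3(BJ)/def2-SVP to B3LYP-D3(BJ)/def2-TZVP, -6.0 kcal/mol is the shift of the (methoxycarbonyl)methyl member's reaction energy and -5.6 kcal/mol that of the 3,5-difluorophenyl member's: the difference goes from -3.1 kcal/mol to -2.7 kcal/mol, a change of 0.4 kcal/mol.

Within the class (170 counted pairs from 138 reactions), one reaction energy shifts by 5.8 kcal/mol and a pair's difference by 0.3 kcal/mol (median sizes); in eight pairs out of ten the difference changes by 0.8 kcal/mol at most; a lower member can be named at B3LYP-D3(BJ)/def2-SVP in 136 pairs: at B3LYP-D3(BJ)/def2-TZVP the same member is lower in 131, the other in none, and the call is too close in 5; the pairs counted for the class include this pair.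

If a pair is a new one of this class, take the difference as it stands at B3LYP-D3(BJ)/def2-SVP and use that value at B3LYP-D3(BJ)/def2-TZVP: eight pairs out of ten stay within 0.8 kcal/mol; in 131 of the 136 ranked pairs the lower member stays the same; for a single reaction energy the median shift is 5.8 kcal/mol: at least twice a difference's 0.3 kcal/mol; the accuracy of either level is not what these counts test.

Held against that rule, this pair's difference changes by 0.4 kcal/mol, within the rule's 0.8 kcal/mol; and the 3,5-difluorophenyl member keeps the lower reaction energy from B3LYP-D3(BJ)/def2-SVP to B3LYP-D3(BJ)/def2-TZVP.

How often such an estimate holds was counted on some computed cases of the class; for further cases it may hold less often.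

On the same geometries the more reliable ωB97M-V/def2-TZVP gives reaction energies of +30.4 kcal/mol for the (methoxycarbonyl)methyl member and +27.8 kcal/mol for the 3,5-difluorophenyl member.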